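In `N=[CH2:3].[H]/N=[CH:9]\[NH:6]C>>[H]/N=[CH:3]/[NH:6]C.N=[CH2:9]` the bonds to be made are C9-H3 and N6-C3, and the bonds to be broken are C3-H3 and N6-C9. The class of this step gathers steps that start from two molecules, drawn from a public data set and recomputed alike, in each of which, as here, a carbon-hydrogen bond forms, a carbon-nitrogen bond forms, a carbon-hydrogen bond breaks and a carbon-nitrogen bond breaks. The class takes in which changing bonds share an atom and leaves out all else in a structure; in size the members go up to 9 non-hydrogen atoms.

What are the two molecules? `C=N` is methanimine: C3 carries H3 and one further hydrogen, and it stands in a double bond to an unlabelled nitrogen that bears one hydrogen. `[H]/N=[CH:9]\[NH:6]C` is a formamidine with a methyl group on one nitrogen. Its C9 carries one hydrogen, a double bond to an unlabelled nitrogen that bears one hydrogen, and a single bond to N6. N6 bears one hydrogen and the methyl group. As drawn, the hydrogen on the doubly bonded nitrogen lies on the same side of that double bond as N6.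

What passes between them? The two carbons trade partners: H3 goes over to C9, and N6 goes over to C3. At the saddle point the reacting atoms C3, H3, C9 and N6 form a ring of four atoms.

What is new in the products? C3 now bears N6 and belongs to a formamidine, drawn with the hydrogen on the doubly bonded nitrogen on the side opposite N6. C9 now bears the former H3, in a new molecule of methanimine.

The geometries come from B3LYP-D3(BJ)/def2-SVP; the barriers, electronic energies in the gas phase, count from the separated molecules.

The barrier of this step: 67.3 kcal/mol at B3LYP-D3(BJ)/def2-SVP; 73.5 kcal/mol at ωB97M-V/def2-TZVP; the move, +6.2 kcal/mol.

The class's own record, 60 steps computed alike: a median move of +6.6 kcal/mol, eight of ten from +4.9 kcal/mol to +11.8 kcal/mol: this step lies inside that span.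

For a next step computed alike expect the barrier at ωB97M-V/def2-TZVP within 5.2 kcal/mol of its barrier at B3LYP-D3(BJ)/def2-SVP plus the class's median: eight of ten or more of the counted steps lay inside.

With nothing added this step's barriers at B3LYP-D3(BJ)/def2-SVP and at ωB97M-V/def2-TZVP lie 6.2 kcal/mol apart; the class's median added gives a sum of 73.9 kcal/mol, 0.4 kcal/mol away: within the allowance.

This step is one of the 60 steps counted.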